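Which bonds have to be made and broken in `C[N:7]1C[CH:5](C)[O:6][CH:1]1C>>C[CH:1]=[O:6].C[N:7]1C[CH:5]1C`, how high is the barrier in two kinds of calculation, and where does this step stand among its class? A class here gathers steps in which the same bonds change; in this step a carbon-nitrogen bond forms, a carbon-nitrogen bond breaks, a carbon-oxygen bond breaks and a carbon-oxygen single bond becomes a double bond; its fellow members are steps that start from one molecule, from two public data sets, recomputed here. The sorting looks at the changing bonds and at which of them share an atom, at nothing beyond in the molecule; the members hold up to 10 non-hydrogen atoms.

C5-N7 has to form, C5-O6 and C1-N7 have to break, and C1-O6 rises to a double bond. The reactant is an oxazolidine, a saturated five-membered ring. Read round the ring from C1, its atoms are O6, C5, an unlabelled methylene carbon and N7, and N7 closes the ring back to C1. C1 carries a methyl group and a hydrogen, C5 likewise carries a methyl group and a hydrogen, and N7 carries a methyl group. No atom bears a formal charge on either side of the reaction. At the saddle point, the reacting atoms C1, O6, C5 and N7 form a ring of four atoms. The products are two separate molecules. One is acetaldehyde, with C1 now doubly bonded to O6. The other is an aziridine, a new three-membered ring made up of N7, C5 and the methylene carbon.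

Counted from the minimum at the reactant end of the path: electronic energies, gas phase, geometries from B3LYP-D3(BJ)/def2-SVP throughout. This step's barrier reads 73.5 kcal/mol at B3LYP/def2-SVP and 73.3 kcal/mol at B3LYP-D3(BJ)/def2-SVP, a move by -0.2 kcal/mol. For that change the class's median is -0.9 kcal/mol over 128 steps computed alike; eight of ten lie between -2.0 kcal/mol and -0.4 kcal/mol; this step lies over the upper end of that span. Here the allowance outweighs the class's median move, -0.9 kcal/mol; take the barrier at B3LYP/def2-SVP of a next step computed alike and add the median of its class; the barrier at B3LYP-D3(BJ)/def2-SVP should lie within 1.1 kcal/mol of that: the sum lay that near in eight of ten or more of the steps counted. With nothing added this step's barriers at B3LYP/def2-SVP and at B3LYP-D3(BJ)/def2-SVP lie 0.2 kcal/mol apart; once the median is added the distance is 0.7 kcal/mol (the sum: 72.6 kcal/mol): within the allowance; for this one step adding the median widens the miss; that allowance is the span's longer side from the median: a step can lie beyond the end nearer the median and within the allowance. This step belongs to the 128 steps counted.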